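Let us begin with what the forecaster could see and what it could not. It could see the two structures, the bonds that change, the level, the medium and the question asked; it could not see a single number of the calculation. So we put on the board what it had: `C[C:1](C)=[N+:5]=[N-:7].C[C:2]#[C:3]c1ccco1>>C[C:1]1(C)[N:5]=[N:7][C:3](c2ccco2)=[C:2]1C`.

The step drawn here, read from left to right, is a 1,3-dipolar cycloaddition of a diazo compound to an alkyne.

Partner A is `C[C:1](C)=[N+:5]=[N-:7]`, which bears C1, N5 and N7, and partner B is `C[C:2]#[C:3]c1ccco1`, which bears C2 and C3.

Let us read the drawing together. C1 carries two methyl groups and is joined to N5, and N5 is joined to the terminal nitrogen N7. On the other molecule C2 carries a methyl group, C3 carries a furyl ring, and a triple bond joins the two. C1-C2 forms and N7-C3 forms, so a ring closes: C1, N5, N7, C3 and C2 make up a ring of five atoms in the product. C1-N5 drops to a single bond, and C2-C3, drawn triple on the left, is drawn double on the right.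

From here on we follow the forecaster. The forecaster reasoned that the two methyl groups on C1 would raise the electron density of the dipole and make its carbon end the nucleophilic one. It judged that neither the methyl on C2 nor the furyl ring on C3 would be strongly withdrawing. The electronic gap between the partners should then be moderate, and the barrier should resemble that of a neutral, unactivated internal alkyne. The forecaster expected some added cost where the methyl groups on C1 and C2 would meet at the forming bond. It also expected a cost for bending the linear alkyne. That barrier would be counted from the loosely bound complex of the two partners.

The geometry comes next. The forecaster reasoned that the nucleophilic carbon end should lead. It argued that C1-C2 should form ahead of N7-C3 because charge building at C3 would spread into the furyl ring. C1-C2 was therefore expected to be clearly shorter than N7-C3. The forecaster reasoned that the addition should be strongly exothermic, and that both distances should stay long. The transition state should therefore be early, with the alkyne only partly bent and the ring still open.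

Now we let the calculation speak. It locates a transition state with a single imaginary frequency of 393i cm-1, and along the path the bonds change in one stage. Before any energy goes on the board, we fix the convention: energies are given in electronic energy at M06-2X/def2-TZVP//B3LYP-D3(BJ)/def2-SVP in the gas phase and a barrier is counted from the complex of the two partners, unless something else is named.

What do the two partners pay to reach the transition state, and what do they get back? The 13.9 kcal/mol of electronic energy to distort partner A, the 12.7 kcal/mol of electronic energy to distort partner B and the electronic interaction energy of -14.8 kcal/mol between them add up to the barrier of 11.8 kcal/mol in electronic energy above the separated molecules at B3LYP-D3(BJ)/def2-SVP in the gas phase. For the step itself the calculation arrives at a barrier that comes to 19.5 kcal/mol above the complex of the two partners, in electronic energy at M06-2X/def2-TZVP//B3LYP-D3(BJ)/def2-SVP in the gas phase. The blind forecast of 17.0 kcal/mol for the barrier in electronic energy above the complex of the two partners at M06-2X/def2-TZVP//B3LYP-D3(BJ)/def2-SVP in the gas phase came out 2.5 kcal/mol too low. The whole path carries a reaction energy that comes to -50.0 kcal/mol between the minima at the two ends of the path, in electronic energy at M06-2X/def2-TZVP//B3LYP-D3(BJ)/def2-SVP in the gas phase.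

Now the two new bonds, one at a time. The optimised structure has C1-C2 at 2.30 Å at the transition state. The forecast of 2.25 Å for C1-C2 came out 0.05 Å too short, which counts as a hit. Turning to the other new bond, we meet N7-C3 at 2.35 Å. The forecast of 2.55 Å for N7-C3 came out 0.20 Å too long. For scale, the path ends with C1-C2 at 1.51 Å at the product end of the path and N7-C3 at 1.44 Å.

We need one more convention on the board: by bond order is meant the Wiberg bond order in the IAO basis, by charge the IAO charge, at B3LYP-D3(BJ)/def2-SVP. Among the bonds that the two partners bring along, the computed structure has C1-N5 with a bond order of 1.28 at the transition state, C2-C3 with a bond order of 2.41 and N5-N7 with a bond order of 2.30. How far have the new bonds come? C1-C2 has covered 28% of the way to its product bond order, and N7-C3 has covered 21% of the way to its product bond order. The two forming bonds have made 24% of their change in bond order on average. The blind forecast that the transition state would be early holds: the saddle point is early.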